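Student: Which bonds change in this step, between which atoms, and what does its barrier come to?

Tutor: Take the drawing and read what stands on each reacting atom: `COc1cccc([C:1](=O)[O:9]/[C:7](C)=[N:6]/C)c1>>COc1cccc([C:1](=O)[N:6](C)[C:7](C)=[O:9])c1`. As drawn, from left to right, this step is a Mumm rearrangement. Four atoms take part, linked in a chain from C1 through O9 and C7 to N6. C1 is a carbonyl carbon: it holds a doubly bonded oxygen that bears no label, a benzene ring, and O9. The ring has six members and carries a methoxy group meta to C1. O9 is a singly bonded oxygen with C1 on one side and C7 on the other. C7 bears a methyl group and is joined to N6 by a double bond. N6 bears a methyl group of its own. The drawing also fixes the double bond: O9 and the methyl group on N6 stand on opposite sides of C7-N6. None of the four atoms carries a hydrogen. C1 and N6 stand at the two ends of the chain and share no bond in the reactant.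

Now cross the arrow. Four bonds change in this step. N6-C1 forms, joining the two ends of the chain. O9-C1 breaks. C7-O9 rises to a double bond, and C7-N6 drops to a single bond. In the product N6 bears C1, C7 and its methyl group, and C7 bears N6, its methyl group and a doubly bonded O9. The nitrogen now carries two carbonyl carbons, C1 and C7.

Geometries from B3LYP-D3(BJ)/def2-SVP; on them electronic energies in the gas phase, barriers from the reactant at its lowest located minimum. This step's barrier reads 25.9 kcal/mol at M06-2X/def2-TZVP and 22.9 kcal/mol at ωB97M-V/def2-TZVP, a move by -3.0 kcal/mol. In its class, 52 steps computed alike, the same change comes to -2.5 kcal/mol in the median and to between -2.9 kcal/mol and -2.1 kcal/mol in eight of ten: this step lies under the lower end of that span. A next step of this class computed alike: its barrier at M06-2X/def2-TZVP plus the class's median, give or take 0.4 kcal/mol, is what to expect at ωB97M-V/def2-TZVP: it held in eight of ten or more of these steps. For this step the sum did not come within the allowance: 23.4 kcal/mol, 0.5 kcal/mol from its barrier at ωB97M-V/def2-TZVP; taken as it is, the barrier at M06-2X/def2-TZVP misses that at ωB97M-V/def2-TZVP by 3.0 kcal/mol; this step is itself among the 52 steps counted.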